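Question: for the step `C/[N+:6]([CH2-:7])=[CH:5]/C#N.CO[CH:4]=[CH2:1]>>CO[C@H:4]1[CH2:7][N:6](C)[C@H:5](C#N)[CH2:1]1`, which bonds change between which atoms, and how high is its barrier?

Two bonds have to be made, C5-C1 and C7-C4, and none has to be broken outright. The step drawn here, read from left to right, is a 1,3-dipolar cycloaddition of an azomethine ylide to an alkene. The ylide is a chain of three reacting atoms: C7 is a methylene carbon with a formal negative charge, N6 bears a methyl group and a formal positive charge, and C5, joined to N6 by a double bond, bears one hydrogen and the cyano group. The alkene is methyl vinyl ether: C4 bears the methoxy group and one hydrogen, and C1 is its terminal methylene carbon. The cyano-bearing C5 bonds to the methylene carbon C1, and the ylide's methylene carbon C7 bonds to the methoxy-bearing C4. C1-C4 drops to a single bond, and the carbon-nitrogen double bond of the ylide becomes single as well. The new ring has five members, N6, C5, C1, C4 and C7, and carries no formal charge; C4 and C5 are now stereocentres. The transition state has the endo shape, with the methoxy group as the reference group.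

One level throughout, B3LYP-D3(BJ)/def2-SVP, gas phase, geometries and harmonic frequencies included; in this class two molecules meet at the saddle point; each barrier is taken from the separated molecules. No vibration is ever at rest; what all of them keep at absolute zero is the zero-point energy, and its change enters the barrier. This step's barrier: 3.8 kcal/mol in electronic energy, 5.0 kcal/mol with zero-point energy; the correction is +1.2 kcal/mol. Among 62 steps of this class the correction runs from +1.2 kcal/mol to +1.8 kcal/mol in four cases of five, with +1.6 kcal/mol as its median; the step told here lies at the lower end of that range. With only the electronic barrier of a further step in hand: add 1.6 kcal/mol, keep 0.4 kcal/mol as margin; at least four of five counted steps lay inside. Applied here the rule yields 5.4 kcal/mol, the calculation 5.0 kcal/mol; that leaves 0.4 kcal/mol, which is inside the margin.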